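Let me start where the forecaster started, with nothing but the drawing in front of it: `C[N:2]([CH2:9][CH:8]=[CH2:7])[C:1](c1ccc(Cl)cc1)=[CH2:4]>>C/[N:2]=[C:1](/c1ccc(Cl)cc1)[CH2:4][CH2:7][CH:8]=[CH2:9]`. Its first thought was of an allyl group that would migrate from the nitrogen to the end carbon of the enamine, through a cyclic transition state. The step drawn here, read from left to right, is a Claisen-type [3,3]-sigmatropic rearrangement of an allyl vinyl or allyl aryl ether, sulfide or amine.

Read the drawing with me. N2 carries the methyl group, the allyl chain through C9, and C1. C1 carries the chlorophenyl group and is double-bonded to C4. The allyl chain runs from C9 through C8 to the terminal C7. Which bonds have to change? C4-C7 forms and N2-C9 breaks. C1-N2 rises to a double bond and C4-C1 drops to a single bond. At the other end of the chain, C9-C8 rises to a double bond and C8-C7 drops to a single bond.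

What would the forecaster make of this? The forecaster reasoned that the new carbon-carbon bond and the new carbon-nitrogen double bond would repay the bonds given up. It reasoned that the nitrogen lone pair would push through C1 toward C4 and would assist bond formation at C4. The forecaster judged that this push should ease the climb. And how far along should the saddle point lie? The forecaster concluded that a step with this gain and this push should have an early transition state. The forecaster expected C4-C7 to be still long there. It expected N2-C9 to be only somewhat stretched.

Now turn to the calculation. It has the six atoms N2, C1, C4, C7, C8 and C9 in a chair at the transition state, lying roughly as in the chair form of cyclohexane and not as in its boat form.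

Take the bond that breaks. You start from an N2-C9 distance of 1.47 Å at the reactant end of the path. The calculation then reaches an N2-C9 distance of 1.94 Å at the transition state. The forecast of 1.97 Å for N2-C9 was 0.03 Å too long, which counts as a hit.

Now the bond that forms. Where does it end up? The path closes on a C4-C7 distance of 1.55 Å at the product end of the path. The optimised structure at the top of the path has a C4-C7 distance of 2.13 Å at the transition state. The forecast of 2.35 Å for C4-C7 was 0.22 Å too long.

You need a scale for the next question: by bond order is meant the Wiberg bond order in the IAO basis, by charge the IAO charge, at B3LYP-D3(BJ)/def2-SVP. How far has each bond come? The bond being made and the bond being broken show a bond order of 0.45 for C4-C7 at the transition state and a bond order of 0.50 for N2-C9. On the side of C1 the ring shows a bond order of 1.36 for C1-N2 and a bond order of 1.39 for C4-C1. On the side of C8 it shows a bond order of 1.39 for C9-C8 and a bond order of 1.46 for C8-C7. C4-C7 stands at 46% of its change in bond order, and N2-C9 stands at 49% of its change in bond order. On average the two forming and breaking bonds stand at 47% of their change in bond order. At the transition state, N2-C9 and C4-C7 are about equally far along. The blind forecast that the transition state would be early does not hold: the saddle point is central.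

What about the charges? Look at the atoms of the new bond. The calculation has C4 with a charge of -0.39 e at the reactant end of the path and C4 with a charge of -0.29 e at the transition state. For the other end of that bond the pair is C7 with a charge of -0.28 e at the reactant end of the path and C7 with a charge of -0.24 e at the transition state. At the nitrogen you read N2 with a charge of -0.19 e at the reactant end of the path and N2 with a charge of -0.26 e at the transition state.

Now you are ready for energies. Unless the sentence names something else, read every energy as electronic energy at ωB97M-V/def2-TZVP on geometries from B3LYP-D3(BJ)/def2-SVP in the gas phase and every barrier as measured from the minimum at the reactant end of the path. The calculation assigns the step a reaction energy of -6.8 kcal/mol between the minima at the two ends of the path, in electronic energy at ωB97M-V/def2-TZVP//B3LYP-D3(BJ)/def2-SVP in the gas phase. How many stages lie between the two ends? The path has a single stage. Does the medium shift the climb? The barrier, counted from the reactant at its lowest located minimum, moves by 0.7 kcal/mol on the way from the gas phase into the SMD (solvation model based on density) continuum model of acetonitrile, at B3LYP-D3(BJ)/def2-SVP, in electronic energy: the two values count as about the same. Next, the barrier, counted from the reactant at its lowest located minimum, moves by 0.3 kcal/mol on the way from the gas phase into the SMD (solvation model based on density) continuum model of toluene, at B3LYP-D3(BJ)/def2-SVP, in electronic energy: the two values count as about the same. And the height of the barrier itself? One set of structures, the saddle point and the minima on both sides as optimised at B3LYP-D3(BJ)/def2-SVP, gives a barrier in electronic energy above the minimum at the reactant end of the path in the gas phase of 32.4 kcal/mol at B3LYP-D3(BJ)/def2-SVP, 32.3 kcal/mol at B3LYP/6-31G(d), 30.1 kcal/mol at B3LYP-D3(BJ)/6-31G(d), 33.7 kcal/mol at PBE0-D3(BJ)/def2-SVP and 36.9 kcal/mol at ωB97M-V/def2-TZVP. The blind forecast of 26.0 kcal/mol for the barrier in electronic energy above the minimum at the reactant end of the path at ωB97M-V/def2-TZVP//B3LYP-D3(BJ)/def2-SVP in the gas phase was 10.9 kcal/mol too low.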